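`[N-:7]=[N+:9]=[O:1].CN(C)C(=O)[CH:5]=[CH2:2]`

Start with what hangs on the alkene. C5 carries the dimethylamide group, joined through its carbonyl carbon, and one hydrogen; C2 next to it is a methylene end with two hydrogens and no other group. The other partner is a chain of three atoms with no group on it at all: N7 at one end with a formal negative charge, N9 in the middle with a formal positive charge, O1 at the other end. The reaction as drawn is `[N-:7]=[N+:9]=[O:1].CN(C)C(=O)[CH:5]=[CH2:2]>>CN(C)C(=O)[C@@H:5]1[N:7]=[N:9][O:1][CH2:2]1`.

The step drawn here, read from left to right, is a 1,3-dipolar cycloaddition of nitrous oxide to an alkene.

Read across the arrow, O1 ends up on the methylene carbon C2 and N7 on C5, the carbon that holds the amide. Two new bonds form, O1-C2 and N7-C5. C2-C5 drops to a single bond, and O1-N9 drops to a single bond as well. The product is a ring of five atoms with the dimethylamide group on the ring carbon next to nitrogen. The amide group itself stays as drawn on both sides.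

For the numbers that come next, the level is B3LYP-D3(BJ)/def2-SVP in the gas phase, the energies are given in electronic energy and a barrier is counted from the complex of the two partners, unless something else is named. Throughout, by bond order is meant the Wiberg bond order in the IAO basis, by charge the IAO charge. The path has a single stage.

The atoms to watch are the two pairs that must join, O1 with C2 and N7 with C5. Along the path, the point at 26% of the stretch of the path in which the bonds change has an electronic energy at B3LYP-D3(BJ)/def2-SVP in the gas phase of 21.8 kcal/mol above the complex of the two partners, with 2.21 Å for O1-C2 (bond order 0.17), 2.27 Å for N7-C5 (0.18).

Where does the transition state lie for the closing of O1-C2 and N7-C5? The transition state comes at 48% of the stretch of the path in which the bonds change. How far have the two forming bonds got at that transition state? At the transition state the two forming bonds stand, on average, at 42% of their change in bond order; under 40% counts as early and over 60% as late, so it is central; the per cent of the stretch measures something else, the place on the way. How high is the barrier to forming O1-C2 and N7-C5? The calculation gives a barrier of 26.2 kcal/mol at B3LYP-D3(BJ)/def2-SVP in the gas phase, in electronic energy, above the complex of the two partners. Beside it stands a barrier of 30.1 kcal/mol at ωB97M-V/def2-TZVP//B3LYP-D3(BJ)/def2-SVP in the gas phase, in electronic energy, above the complex of the two partners. In the calculation the transition state is s-cis: the carbonyl oxygen of the group on C5 stands on the same side of its bond to C5 as the double bond C2-C5.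

Now back to O1-C2 and N7-C5 on the other side of the transition state. The point at 96% of the stretch of the path in which the bonds change has an electronic energy at B3LYP-D3(BJ)/def2-SVP in the gas phase of 2.3 kcal/mol above the complex of the two partners, with 1.54 Å for O1-C2 (bond order 0.86), 1.61 Å for N7-C5 (0.89). The path goes on beyond the point at 96% of that stretch: the energy there is still 5.3 kcal/mol above the minimum at the product end of the path. The calculation arrives at a -3.0 kcal/mol reaction energy at B3LYP-D3(BJ)/def2-SVP in the gas phase, in electronic energy, between the minima at the two ends of the path.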